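`C[C:4](=O)[C@:5]1(C)[CH:9]=[CH:6][C:7]([N+](=O)[O-])=[CH:1]1`

Notes to self, a ring with acetyl and nitro groups. The reactant has a five-membered carbon ring. In it, C5 is the carbon with two substituents: a methyl group and an acetyl group, the latter attached through its carbonyl carbon C4. Next to C5 on one side sits C9, on the other side C1, and each of these bears one hydrogen. C9 is double-bonded to C6, and C1 is double-bonded to C7, the ring carbon carrying the nitro group. So C5 is the only saturated ring atom on the left of the arrow. As drawn, the reaction is `C[C:4](=O)[C@:5]1(C)[CH:9]=[CH:6][C:7]([N+](=O)[O-])=[CH:1]1>>C[C:4](=O)[C@H:9]1[C:5](C)=[CH:1][C:7]([N+](=O)[O-])=[CH:6]1`.

As drawn, from left to right, this step is a [1,5]-sigmatropic shift of an acyl group around a cyclopentadiene ring.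

On the right of the arrow the acetyl group sits on C9, which keeps its hydrogen, and the methyl group stays on C5. The nitro group stays on C7. The ring of the drawn product is five-membered too. The two bonds to follow are these: C4-C5 breaks and C4-C9 forms. Around the ring, C9-C6 drops to a single bond, C6-C7 rises to a double bond, C7-C1 drops to a single bond and C5-C1 rises to a double bond. C4 is the atom that moves, from C5 to its ring neighbour C9, and it keeps its oxygen and its methyl group.

Conventions for these notes: energies are given in electronic energy at B3LYP-D3(BJ)/def2-SVP in the gas phase and a barrier is counted from the minimum at the reactant end of the path, unless something else is named. For the bonds, the bond orders are of Wiberg's kind, in the IAO basis. Open at this stage: the height of the barrier and the place of the transition state.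

Along the path, C4 is the atom to watch, with its distances to C9 and C5: the point at 25% of the stretch of the path in which the bonds change has an electronic energy at B3LYP-D3(BJ)/def2-SVP in the gas phase of 9.1 kcal/mol above the minimum at the reactant end of the path, with 2.18 Å for C4-C9 (bond order 0.11), 1.67 Å for C4-C5 (0.76).

How high is the barrier for taking C4 across to C9? The calculation finds a barrier that comes to 17.5 kcal/mol in electronic energy above the minimum at the reactant end of the path at B3LYP-D3(BJ)/def2-SVP in the gas phase, alongside a barrier that comes to 20.3 kcal/mol in electronic energy above the minimum at the reactant end of the path at ωB97M-V/def2-TZVP//B3LYP-D3(BJ)/def2-SVP in the gas phase.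

Where does the transition state lie on the stretch in which the bonds change? The transition state is reached at 50% of the stretch of the path in which the bonds change. How far have the bond changes come there? Judged by how far the bond changes have come at the transition state, 49% on average (under 40% early, over 60% late), the transition state is central; the per cent of the stretch says where it lies on the way, which is another measure. The path runs in one stage.

Beyond the transition state, C4 is again the atom to read, with C9 and C5 as its partners: the point at 99% of the stretch of the path in which the bonds change has an electronic energy at B3LYP-D3(BJ)/def2-SVP in the gas phase of 2.0 kcal/mol above the minimum at the reactant end of the path, with 1.59 Å for C4-C9 (bond order 0.86), 2.30 Å for C4-C5 (0.06).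

The point at 99% of that stretch is not the path's end: its energy stands 5.1 kcal/mol above the minimum at the product end of the path. The step has a reaction energy of -3.1 kcal/mol in electronic energy between the minima at the two ends of the path at B3LYP-D3(BJ)/def2-SVP in the gas phase.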